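In `CC(C)CC[C@:4]1([N:1](C)C)[N:2]=[N:7]1>>CC(C)CC[C:4][N:1](C)C.[N:2]#[N:7]`, the bonds that have to break are C4-N2 and C4-N7, and no new bond joins two atoms that stand apart in the reactant. The step drawn here, read from left to right, is a loss of dinitrogen from a diazirine to a carbene. The reactant, `CC(C)CC[C:4]1([N:1](C)C)[N:2]=[N:7]1`, holds a three-membered ring made of C4, N2 and N7, with a double bond between the two ring nitrogens. C4 is the ring carbon and carries four bonds as drawn: one each to N2 and N7, one to the amine nitrogen N1, and one to an open chain. That chain runs through two methylene groups and ends in an isopropyl group. N1 bears two methyl groups. The product side holds two separate molecules, neither with a formal charge. One is dinitrogen, `[N:2]#[N:7]`, which contains N2 and N7 and no carbon. Its N2-N7 bond, double in the ring, rises to a triple bond. The other is the carbene `CC(C)CC[C:4][N:1](C)C`. In it, C4 has two neighbours, N1 and the first methylene carbon of the chain, and bears no hydrogen. The ring is gone, and N1 is the one nitrogen on C4. A reaction energy is the difference between the separate, relaxed molecules of the two sides; the energies are electronic, in the gas phase; the two levels differ in how the energy is computed, not in the structures: the geometries are those of B3LYP-D3(BJ)/def2-SVP. This step's reaction energy reads -13.4 kcal/mol at B3LYP-D3(BJ)/def2-SVP and -21.7 kcal/mol at B3LYP-D3(BJ)/def2-TZVP: the reaction energy shifts by -8.3 kcal/mol. Among the 107 steps counted for this class, the same change of level shifts the reaction energy by -7.9 kcal/mol in the median, by -8.5 kcal/mol to -7.2 kcal/mol in eight of ten; this step, one of those counted, lies inside that span. For a further step in this class, the class's rule gives that step's reaction energy at B3LYP-D3(BJ)/def2-TZVP as the one at B3LYP-D3(BJ)/def2-SVP less 7.9 kcal/mol, allowing 0.7 kcal/mol, as far as that span reaches from the median; the margin is on the shift between the two levels alone, not on how accurate either level is. Worked on this step, -13.4 kcal/mol less 7.9 kcal/mol makes -21.3 kcal/mol; the value computed at B3LYP-D3(BJ)/def2-TZVP is -21.7 kcal/mol; the difference, 0.4 kcal/mol, is inside the margin.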